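Which groups sit on the reacting atoms in `O=[C:8]=[CH:6]Cl.CC(C)[C:7](C)=[C:1]=O>>CC(C)[C@@:7]1(C)[C:8](=O)[C@@H:6](Cl)[C:1]1=O`? The left side holds two ketenes. In `O=[C:8]=[CH:6]Cl`, C6 carries a chlorine and a hydrogen, and C8, its double-bond partner, carries the oxygen. In `CC(C)[C:7](C)=[C:1]=O`, C7 carries a methyl and an isopropyl group, and C1, its double-bond partner, carries the oxygen.

The step drawn here, read from left to right, is a [2+2] cycloaddition of two ketenes to a cyclobutane-1,3-dione.

Which bonds are new in the product `CC(C)[C@@:7]1(C)[C:8](=O)[C@@H:6](Cl)[C:1]1=O`? Two bonds form. C6-C1 joins the chlorine-bearing carbon of one ketene to the oxygen-bearing carbon of the other. C8-C7 joins the oxygen-bearing carbon of the first ketene to the carbon of the second that holds the methyl and isopropyl groups.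

Which bonds are gone? No bond breaks outright. C6-C8 drops to a single bond, and C7-C1 drops to a single bond.

How do the atoms connect in the product? The four carbons make one ring. In it C1 and C8, each a carbonyl carbon, are linked through C6 on one side and through C7 on the other. The drawing assigns a configuration at C6 and at C7.

Electronic energies in the gas phase are used throughout; the geometries come from B3LYP-D3(BJ)/def2-SVP and stay the same at both levels; each reaction energy is taken between the separate, relaxed molecules of the two sides. For this step the calculation gives a reaction energy of -27.5 kcal/mol at B3LYP/def2-SVP and of -35.1 kcal/mol at B3LYP-D3(BJ)/def2-SVP, a shift of -7.6 kcal/mol. Among the 52 steps counted for this class, the shift has a median of -7.3 kcal/mol, eight of ten from -7.9 kcal/mol to -5.2 kcal/mol; among those counted, this step lies inside that span. With a further step of this class in hand, the estimate of the reaction energy at B3LYP-D3(BJ)/def2-SVP is the value at B3LYP/def2-SVP less 7.3 kcal/mol, with a margin of 2.1 kcal/mol, that span's farthest reach from its median; what the margin covers is the shift's spread among the counted steps, not the error of either level. On this step: -27.5 kcal/mol less 7.3 kcal/mol gives -34.8 kcal/mol; at B3LYP-D3(BJ)/def2-SVP the calculation gives -35.1 kcal/mol, a gap of 0.3 kcal/mol, inside the margin.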